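`C[C:1](=[O:7])[C:5](C1OCCO1)=[C:8]=[O:2].C[CH:3]=[O:9]>>C[C:1]1=[C:5](C2OCCO2)[C:8](=[O:2])[O:9][C@@H:3](C)[O:7]1`

`C[C:1](=[O:7])[C:5](c1cccnc1)=[C:8]=[O:2].C[CH:3]=[O:9]>>C[C:1]1=[C:5](c2cccnc2)[C:8](=[O:2])[O:9][C@@H:3](C)[O:7]1`

The pair shown is made of two reactions of a single class: from left to right as drawn, a [4+2] cycloaddition of an alpha-oxoketene with a carbonyl compound to a 1,3-dioxin-4-one each time.

The one change between the two drawings is the group on C5. In the 1,3-dioxolan-2-yl member that group is a five-membered ring with two oxygens, tied to C5 through the carbon that stands between those oxygens. In the 3-pyridyl member it is a six-membered ring with one nitrogen, tied to C5 through a ring carbon that has one carbon between it and the nitrogen.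

On the left-hand side of each member stand two molecules. One is the ketene, which carries the carbonyl of C1 and O7 on C5, with C5 double-bonded to C8 and C8 double-bonded to O2. The other is acetaldehyde, with C3 double-bonded to O9. On the right-hand side stands one molecule, built around a new six-membered ring with two ring oxygens.

In both members, two bonds form: O7-C3 and C8-O9. No bond is lost outright. C3-O9 drops to a single bond, O7-C1 drops to a single bond, C5-C8 drops to a single bond, and C1-C5 rises to a double bond.

The changed group stands on C5 on both sides, and C5 is itself an atom whose bonds change: its double bond runs to C8 on the left-hand side and to C1 on the right-hand side. C5 takes neither new bond. C8, next to C5, takes the new bond to O9. O7, which takes the other new bond, is joined to C1, also next to C5.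

Lower means further towards the negative; at 1.0 kcal/mol or less apart, two reaction energies are too close to call; at neither level is a structure relaxed again: reactants and products stand as optimised at B3LYP-D3(BJ)/def2-SVP; only the level changes; the reaction energies stay electronic and in the gas phase; right-hand side less left-hand side, taken between the separate, relaxed molecules of the two sides: that is either member's reaction energy. The 1,3-dioxolan-2-yl member has a reaction energy of -34.6 kcal/mol at B3LYP-D3(BJ)/def2-SVP, the 3-pyridyl member one of -36.1 kcal/mol; the difference comes to 1.5 kcal/mol, and the lower value belongs to the 3-pyridyl member. At ωB97M-V/def2-TZVP, -33.3 kcal/mol is computed as the reaction energy of the 1,3-dioxolan-2-yl member, -35.4 kcal/mol as that of the 3-pyridyl member: the 3-pyridyl member is lower in reaction energy by 2.1 kcal/mol. On paper, the 3-pyridyl member's reaction forwards and the 1,3-dioxolan-2-yl member's backwards add up to an exchange, whose energy is the 3-pyridyl member's reaction energy less the 1,3-dioxolan-2-yl member's. From B3LYP-D3(BJ)/def2-SVP to ωB97M-V/def2-TZVP, +1.3 kcal/mol is the shift of the 1,3-dioxolan-2-yl member's reaction energy and +0.7 kcal/mol that of the 3-pyridyl member's; the difference between the two changes by 0.6 kcal/mol, from -1.5 kcal/mol to -2.1 kcal/mol. The count for this class covers 824 pairs built from 468 reactions: the median shift of a reaction energy is 1.3 kcal/mol in size, the median change of a difference 0.6 kcal/mol; eight in ten differences change by 1.4 kcal/mol or less; for the 551 pairs that can be ranked at B3LYP-D3(BJ)/def2-SVP, the ranking at ωB97M-V/def2-TZVP is the same in 472, reversed in 1 and too close to call in 78; that count includes this pair. If a further pair from the class is to be judged, take the difference at ωB97M-V/def2-TZVP to be its value at B3LYP-D3(BJ)/def2-SVP: within 1.4 kcal/mol of that value eight times out of ten; of the 551 ranked pairs the ranking survives in 472; single reaction energies are shifted at least twice as much, 1.3 kcal/mol against 0.6 kcal/mol in the median; the 1.4 kcal/mol reflects how the differences scatter, not how accurate either level is. Carried over unchanged, this pair's difference would be off by 0.6 kcal/mol, within the 1.4 kcal/mol allowed; the 3-pyridyl member stays the lower member, at B3LYP-D3(BJ)/def2-SVP and at ωB97M-V/def2-TZVP.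

How often such an estimate holds was counted on some computed cases of the class; for further cases it may hold less often.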